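Notes on this step, read off the drawing: `CC(C)C(C)(C)[C:3]#[CH:6].C[S:4][OH:1]>>CC(C)C(C)(C)[C:3](=[CH2:6])[S@@:4](C)=[O:1]`. C6 is the terminal alkyne carbon and carries one hydrogen. C3 is attached to a quaternary carbon with two methyl groups and an isopropyl group on it. S4 carries a methyl group and O1, and O1 carries H1.

As drawn, from left to right, this step is a syn addition of a sulfenic acid to an alkyne over five centres, giving the vinyl sulfoxide.

Partner A is `[CH:6]#[C:3]C(C)(C)C(C)C`, which bears C3 and C6, and partner B is `C[S:4][OH:1]`, which bears O1, S4 and H1. C6-H1 forms, C3-S4 forms and O1-H1 breaks. Open questions: how long are these three bonds at the saddle point, how far has each one come, and do the two bonds at H1 move as a pair?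

The optimised saddle point has lengths of 1.43 Å for C6-H1 and 2.43 Å for C3-S4 and 1.17 Å for O1-H1 at the transition state. For reference, the path has O1-H1 measuring 0.98 Å at the reactant end of the path, C6-H1 measuring 1.10 Å at the product end of the path and C3-S4 measuring 1.85 Å.

A note on definitions: bond orders are Wiberg bond orders in the IAO basis and charges are IAO charges, at B3LYP-D3(BJ)/def2-SVP. How far has each bond come? C6-H1 has covered 39% of the way to its product bond order at the transition state, C3-S4 has covered 44% of the way to its product bond order and O1-H1 has covered 39% of the way to its product bond order. Where on the path does this point lie? The three forming and breaking bonds have made 41% of their change in bond order on average, and this is a central transition state. Along the path O1-H1 and C6-H1 change together, and the path runs in one stage.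

What moves across the saddle point? This structure has a single imaginary frequency of 956i cm-1. C6-H1 makes up 53% of the stretching of the three forming and breaking bonds in the imaginary mode, O1-H1 makes up 46% of the stretching of the three forming and breaking bonds in the imaginary mode and C3-S4 makes up 1% of the stretching of the three forming and breaking bonds in the imaginary mode.

Which partner gives electrons? Partner B has given up 0.13 e of charge at the transition state, and partner A has taken up 0.13 e of charge at the transition state.

Now the energies. For these notes, energies are given in electronic energy at ωB97M-V/def2-TZVP//B3LYP-D3(BJ)/def2-SVP in the gas phase, unless something else is named, and a barrier is counted from the separated molecules. How high is the climb? The calculation gives a 13.7 kcal/mol barrier above the separated molecules, in electronic energy at ωB97M-V/def2-TZVP//B3LYP-D3(BJ)/def2-SVP in the gas phase.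

What does it cost to bend each partner into shape? The electronic distortion energy of partner A at B3LYP-D3(BJ)/def2-SVP in the gas phase, 21.4 kcal/mol, is larger than that of partner B, 19.7 kcal/mol. Opposite those costs stands an electronic interaction energy of -33.9 kcal/mol between the two distorted partners at the transition state at B3LYP-D3(BJ)/def2-SVP in the gas phase.

Where does the step end? The path closes with a reaction energy between the separate, relaxed molecules of the two sides, in electronic energy at ωB97M-V/def2-TZVP//B3LYP-D3(BJ)/def2-SVP in the gas phase that comes to -27.6 kcal/mol.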